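A forecaster was given the drawn structures of one step, the list of bonds that change, and the level and medium of the calculation; no geometry, no bond order and no energy was available to it. The step is `C[C:3](C)=[N:6]N[CH:8]=O>>C[CH:3](C)[N:6]1N[C:8]1=O`. In the reactant `C[C:3](C)=[N:6]N[CH:8]=O` the carbon C3 bears two methyl groups and is drawn with a double bond to N6. N6 is bonded to a second nitrogen, and that nitrogen bears the formyl carbon C8 with its hydrogen H8. In the product `C[CH:3](C)[N:6]1N[C:8]1=O` the former H8 sits on C3, and N6, the second nitrogen and C8 make up a ring of three atoms with the carbonyl oxygen outside it. Read from the drawings, C8-H8 breaks, C3-H8 forms, C8-N6 forms, and C3-N6 drops to a single bond. The reacting atoms H8, C3, N6 and C8 form a ring of four atoms at the transition state.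

The forecaster reasoned that the reactant would give up its carbon-nitrogen double bond and the conjugation of its formyl group in exchange for a small ring with unfavourable angles. It expected the step to cost energy, and it inferred that the transition state would be late. The forecaster argued that the cleavage of the formyl carbon-hydrogen bond and the closure of the carbon-nitrogen bond should both be far along at the saddle point. The forecaster judged that hydride would be a poor leaving group from a formyl carbon. It expected a very high barrier, above that of a simple tautomerisation. For the geometry it expected a stretched C8-H8 and a largely made C8-N6.

Now the geometry of the saddle point. The calculation gives C3-H8 at 1.50 Å and C8-N6 at 1.58 Å and C8-H8 at 1.31 Å at the transition state. On terms: by bond order is meant the Wiberg bond order in the IAO basis, by charge the IAO charge, at B3LYP-D3(BJ)/def2-SVP on the data set's geometries. In these terms the calculation gives a C8-H8 bond order of 0.49 at the transition state, beside a C8-N6 bond order of 0.65 and a C3-H8 bond order of 0.33. For the two forming bonds, C8-N6 is further along than C3-H8 at the transition state. For the fourth bond on the list the calculation gives a C3-N6 bond order of 1.12 at the transition state. Expressed as shares of change, C8-N6 stands at 61% of its change in bond order, and C8-H8 stands at 45% of its change in bond order. For the bond from hydrogen to C3, C3-H8 stands at 36% of its change in bond order. Over the set, on average the three forming and breaking bonds stand at 47% of their change in bond order. The charges the calculation gives are H8 with a charge of 0.06 e, C8 with a charge of 0.43 e and C3 with a charge of 0.24 e.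

With the geometry described, the question of height can be put. On convention: what follows is electronic energy at B3LYP-D3/TZVP in the gas phase wherever nothing else is named, with each barrier counted from the reactant as the data set optimised it on its own. Bond orders and charges are ours, at B3LYP-D3(BJ)/def2-SVP on the geometries of the RGD1 data set; the energies are that set's own, at B3LYP-D3/TZVP; the set assigned the saddle point to this reaction with a trained classifier, and it reports no path followed from it at a DFT level. For the forward direction the calculation gives a barrier in electronic energy at B3LYP-D3/TZVP in the gas phase (above the reactant as the data set optimised it on its own) that comes to 90.2 kcal/mol. Between the two sides it gives a reaction energy in electronic energy at B3LYP-D3/TZVP in the gas phase (between the molecules of the two sides, each as the data set optimised it on its own) that comes to 29.4 kcal/mol. The way back has a reverse barrier of 60.8 kcal/mol in electronic energy at B3LYP-D3/TZVP in the gas phase (above the product as the data set optimised it on its own).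

The forecast can now be taken item by item. On the barrier: the blind forecast of 70.0 kcal/mol for the barrier in electronic energy at B3LYP-D3/TZVP in the gas phase (above the reactant as the data set optimised it on its own) was 20.2 kcal/mol too low. On the position of the saddle point: the blind forecast that the transition state would be late does not hold: the saddle point is central. On the ring-closing bond: the blind forecast of 1.80 Å for C8-N6 at the transition state was 0.22 Å too long. On the breaking bond to hydrogen: the forecast of 1.48 Å for C8-H8 was 0.17 Å too long.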